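Notes on this one, groups first. In the nitrone `c1ccc([N+:3](=[CH2:1])[O-:2])cc1`, N3 bears a phenyl ring, the oxygen O2 and a double bond to C1, and C1 is a methylene end with two hydrogens and no other substituent. N3 carries the formal positive charge and O2 the formal negative charge. In the nitrile `COC[C:9]#[N:6]`, C9 bears a methoxymethyl group and a triple bond to N6, and N6 is terminal, with nothing else on it.

The whole step as drawn: `c1ccc([N+:3](=[CH2:1])[O-:2])cc1.COC[C:9]#[N:6]>>COC[C:9]1=[N:6][CH2:1][N:3](c2ccccc2)[O:2]1`.

The step drawn here, read from left to right, is a 1,3-dipolar cycloaddition of a nitrone to a nitrile.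

The reacting atoms of the nitrone are the chain C1, N3, O2; those of the nitrile are C9 and N6. The two ends of the chain take the new partners. C1-N6 forms, joining the methylene carbon to the nitrile nitrogen. O2-C9 forms, joining the oxygen to the nitrile carbon that bears the methoxymethyl group. Two bonds form and none breaks as drawn. C1-N3 drops to a single bond, and N6-C9 drops to a double bond. The phenyl ring stays on N3 and the methoxymethyl group stays on C9. At the saddle point the reacting atoms form a ring of five atoms.

New in the product `COC[C:9]1=[N:6][CH2:1][N:3](c2ccccc2)[O:2]1` is a five-membered ring, closed through C1-N6 and O2-C9. The formal charges on N3 and O2 are gone, C1 is a ring methylene between N3 and N6, and C9 bears the methoxymethyl group, O2 and its double bond to N6.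

The geometries come from B3LYP-D3(BJ)/def2-SVP; the barriers, electronic energies in the gas phase, count from the separated molecules. Between B3LYP/def2-SVP and B3LYP-D3(BJ)/def2-SVP this step's barrier moves by -5.6 kcal/mol: from 9.9 kcal/mol to 4.3 kcal/mol. Of its class 36 steps are computed alike: for them that move has a median of -6.6 kcal/mol, and eight of ten lie between -7.4 kcal/mol and -5.7 kcal/mol: this step lies over the upper end of that span. Add the class's median to a barrier at B3LYP/def2-SVP: in eight of ten or more of these steps the sum lay within 0.9 kcal/mol of the barrier at B3LYP-D3(BJ)/def2-SVP; on a next step of the class allow for as much. For this step the sum is 3.3 kcal/mol and the barrier at B3LYP-D3(BJ)/def2-SVP 4.3 kcal/mol: 1.0 kcal/mol apart, outside the allowance; taken as it is, the barrier at B3LYP/def2-SVP misses that at B3LYP-D3(BJ)/def2-SVP by 5.6 kcal/mol; this step is itself among the 36 steps counted.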